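I start with the frontier orbitals, and that needs the two molecules named. Partner A is `C[CH:6]=[N+:4]=[N-:5]`, which bears N4, N5 and C6, and partner B is `C/[CH:3]=[N:9]/c1ccc(Cl)cc1`, which bears C3 and N9. Partner A has the HOMO of partner A at -5.7 eV at B3LYP-D3(BJ)/def2-SVP and the LUMO of partner A at -1.2 eV at B3LYP-D3(BJ)/def2-SVP. Partner B has the HOMO of partner B at -6.2 eV at B3LYP-D3(BJ)/def2-SVP and the LUMO of partner B at -1.2 eV at B3LYP-D3(BJ)/def2-SVP. Which filled orbital sits closer to which empty one? The gap from the HOMO of partner A to the LUMO of partner B at B3LYP-D3(BJ)/def2-SVP, 4.5 eV, is smaller than the gap from the HOMO of partner B to the LUMO of partner A at B3LYP-D3(BJ)/def2-SVP, 5.0 eV.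

Now I write out the whole step as drawn: `C[CH:6]=[N+:4]=[N-:5].C/[CH:3]=[N:9]/c1ccc(Cl)cc1>>C[C@H:6]1[N:4]=[N:5][N:9](c2ccc(Cl)cc2)[C@@H:3]1C`. The step drawn here, read from left to right, is a 1,3-dipolar cycloaddition of a diazo compound to an imine.

I read the atoms one by one. C6 carries a methyl group and one hydrogen, and it is joined to N4, the middle nitrogen. N5 is the terminal nitrogen. C3 carries a methyl group too. N9 carries the chlorophenyl group. Two bonds form: C6-C3 and N5-N9. The product holds a ring of five atoms. C6-N4 drops to a single bond. C3-N9 drops to a single bond.

That leaves my questions. Do the two new bonds grow at one pace? Which partner gives up charge? What does each partner pay to reach the saddle point? How high is the climb, and where does the step end?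

I go to the saddle point now. By bond order is meant the Wiberg bond order in the IAO basis, by charge the IAO charge, at B3LYP-D3(BJ)/def2-SVP. The optimised structure has lengths of 2.03 Å for C6-C3 and 2.35 Å for N5-N9 at the transition state. How far has each new bond come? C6-C3 has covered 48% of the way to its product bond order, and N5-N9 has covered 21% of the way to its product bond order. Along the path N5-N9 lags behind C6-C3. Where on the path am I? The transition state is early, and the path has a single stage.

Which way does charge run? Partner A has given up 0.22 e of charge at the transition state, and partner B has taken up 0.22 e of charge at the transition state.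

Now the height. Unless something else is named, an energy here is an electronic energy at ωB97M-V/def2-TZVP on geometries from B3LYP-D3(BJ)/def2-SVP in the gas phase, and a barrier is counted from the complex of the two partners. For this step the calculation gives a 19.7 kcal/mol barrier in electronic energy above the complex of the two partners at ωB97M-V/def2-TZVP//B3LYP-D3(BJ)/def2-SVP in the gas phase.

What does bending each partner cost? The electronic distortion energy of partner B at B3LYP-D3(BJ)/def2-SVP in the gas phase, 11.5 kcal/mol, is smaller than that of partner A, 19.4 kcal/mol. Once bent, the two meet with an electronic interaction energy of -19.4 kcal/mol between the two distorted partners at the transition state at B3LYP-D3(BJ)/def2-SVP in the gas phase.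

One question remains: where does the step end? The path closes on a reaction energy in electronic energy between the minima at the two ends of the path at ωB97M-V/def2-TZVP//B3LYP-D3(BJ)/def2-SVP in the gas phase that comes to -25.9 kcal/mol.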